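`COC(=O)[C@H:4]1[CH2:6][C@@H:7]2[CH:9]=[CH:10][C@H:8]1[CH:3]=[CH:5]2`

Two bonds have to break in this one, C7-C6 and C8-C4: `COC(=O)[C@H:4]1[CH2:6][C@@H:7]2[CH:9]=[CH:10][C@H:8]1[CH:3]=[CH:5]2>>COC(=O)[CH:4]=[CH2:6].[cH:7]1[cH:9][cH:10][cH:8][cH:3][cH:5]1`. The step drawn here, read from left to right, is a retro-Diels-Alder loss of an alkene from a bicyclooctadiene to an arene. Left side: `COC(=O)[C@H:4]1[CH2:6][C@H:7]2[CH:5]=[CH:3][C@@H:8]1[CH:10]=[CH:9]2`, a single bicyclic molecule. C7 and C8 are the bridgeheads, each carrying one hydrogen, and three two-carbon bridges join them. One bridge is the saturated pair C6 and C4; the other two are C9-C10 and C3-C5, each drawn as a double bond. C6 is a methylene carbon bonded to C7, and C4 is bonded to C8 and carries one hydrogen and the methyl ester group. Right side: two separate molecules. `[CH2:6]=[CH:4]C(=O)OC` is methyl acrylate, built on C4 and C6 with the ester group on C4. `[cH:7]1[cH:9][cH:10][cH:8][cH:3][cH:5]1` is benzene, its ring running C7, C9, C10, C8, C3, C5. No pair of atoms on the product side is newly bonded: every carbon-carbon bond there already exists in the reactant. C4-C6 rises to a double bond. C7 and C8 each end up with two ring neighbours and their one hydrogen. The comparison is of electronic energies in the gas phase; each reaction energy is taken between the separate, relaxed molecules of the two sides; one set of geometries, optimised at B3LYP-D3(BJ)/def2-SVP, serves both levels. This step's reaction energy reads -4.7 kcal/mol at M06-2X/def2-TZVP and -1.2 kcal/mol at ωB97M-V/def2-TZVP: a shift of +3.5 kcal/mol. Within the class, over 149 counted steps, the shift has its median at +3.3 kcal/mol; +2.9 kcal/mol to +3.8 kcal/mol holds eight of ten; among those counted, this step lies inside that span. Given a further step of the class, the class's rule gives that step's reaction energy at ωB97M-V/def2-TZVP as the one at M06-2X/def2-TZVP plus 3.3 kcal/mol, allowing 0.5 kcal/mol, as far as that span reaches from the median; that margin is on the change of level alone. Applied to this step, the rule turns -4.7 kcal/mol into -1.4 kcal/mol (plus 3.3 kcal/mol); at ωB97M-V/def2-TZVP the calculation gives -1.2 kcal/mol, a gap of 0.2 kcal/mol, inside the margin.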